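The methoxymethyl member: `COC[NH2+:4][BH3-:7].C1C[C:1](=[O:3])C1>>COC[NH:4][BH2:7].C1C[CH:1]([OH:3])C1`. The 4-chlorophenyl member: `Clc1ccc([NH2+:4][BH3-:7])cc1.C1C[C:1](=[O:3])C1>>Clc1ccc([NH:4][BH2:7])cc1.C1C[CH:1]([OH:3])C1`. As drawn, from left to right, either reaction is a transfer of two hydrogens from an amine borane to a carbonyl group.

The single change between the two structures is the group on N4. In the methoxymethyl member that group is a methylene carbon bearing a methoxy group; in the 4-chlorophenyl member it is a benzene ring attached through one ring carbon, with chlorine on the ring carbon para to that attachment. In both members the group stands directly on an atom that loses a bond. Each amine borane has N4 formally positive and B7 formally negative, joined by a single bond; N4 bears two hydrogens, one of them H4, and B7 bears three, one of them H7. The other reactant in both reactions is cyclobutanone. Its ring has four carbons. Its carbonyl carbon C1 is double-bonded to O3. Two bonds form, H4-O3 and H7-C1, and two break, H4-N4 and B7-H7; C1-O3 drops to a single bond. The products are a neutral aminoborane, with one hydrogen on N4 beside the unchanged group and two hydrogens on B7, and cyclobutanol, with the former H7 on C1 and the former H4 on O3.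

At 1.0 kcal/mol or less a gap counts as too close to call; both members' barriers are counted from the separated molecules; the energies at both levels rest on the geometries optimised at B3LYP-D3(BJ)/def2-SVP; every barrier below is an electronic energy in the gas phase. For the methoxymethyl member the barrier at M06-2X/def2-TZVP is 6.5 kcal/mol, for the 4-chlorophenyl member it is 4.5 kcal/mol; the 4-chlorophenyl member's is the lower by 2.0 kcal/mol. At ωB97M-V/def2-TZVP, the methoxymethyl member has a barrier of 8.6 kcal/mol and the 4-chlorophenyl member one of 6.1 kcal/mol; between the two lies a gap of 2.5 kcal/mol, the 4-chlorophenyl member being the lower. The change from M06-2X/def2-TZVP to ωB97M-V/def2-TZVP moves the methoxymethyl member's barrier by +2.1 kcal/mol and the 4-chlorophenyl member's by +1.6 kcal/mol: the gap (the 4-chlorophenyl member's barrier less the methoxymethyl member's) goes from -2.0 kcal/mol to -2.5 kcal/mol and so moves by 0.5 kcal/mol. Among 102 counted pairs that 106 reactions of the class form, a single barrier moves by a median of 1.8 kcal/mol, the gap of a pair by a median of 0.1 kcal/mol, signs left aside; eight of ten gaps stay within 0.3 kcal/mol; where the gap is called at M06-2X/def2-TZVP, in 51 pairs, the order holds at ωB97M-V/def2-TZVP in 50, turns in none and is too close to call in 1; this pair is one of those counted. Turning to a further pair of the class, the gap at M06-2X/def2-TZVP stands for the gap at ωB97M-V/def2-TZVP, give or take 0.3 kcal/mol in eight cases of ten; a barrier by itself moves by 1.8 kcal/mol in the median, at least twice as far as a gap (0.1 kcal/mol); the 0.3 kcal/mol comes from the spread of the gaps' moves and says nothing of the error of either level. Worked on this pair: a move of 0.5 kcal/mol, beyond the allowance of 0.3 kcal/mol; and the order stands: the lower barrier is the 4-chlorophenyl member's at M06-2X/def2-TZVP and at ωB97M-V/def2-TZVP.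

How often such an estimate holds was counted on some computed cases of the class; for further cases it may hold less often.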